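Here is your structure: `CC[O:3][c:4]1sc(NC(=O)c2ccc(S(=O)(=O)N3CCCCC3)cc2)[n:6][c:1]1-[c:9]1[cH:2]c(C)cc[c:5]1[CH3:7]`. Behind structures and energies stands OrbMol v2, a neural network potential. Start at the far end, at the piperidine ring, and follow its nitrogen to a sulfonyl group. That sulfonyl group sits on a benzene ring, and on the opposite carbon of that ring you find an amide carbonyl. The amide nitrogen leads you into a thiazole ring, landing on the carbon between the ring sulfur and N6. Keep walking round the thiazole. The sulfur also holds C4, where O3 carries an ethyl chain, and N6 also holds C1. From C1 a single bond runs out to C9 of the last ring, a benzene ring. On that ring, the carbon next along from C2 carries a methyl group, well away from the bond you have reached. That bond, C1-C9, is your moving part.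

No bond forms or breaks: this is a biaryl-type turn through the plane. What stands at the edges of this axis? Around C1-C9, C5 bears a methyl group, C2 bears a hydrogen, C4 bears an ether oxygen and N6 is bare. Which atoms must then get by each other? Going through the plane brings C4 past C2 and N6 past C5.

How far does the ring swing? The twist about C1-C9 is about 50° in the first minimum, 4° in the transition structure and about 55° in the second minimum. At the transition state the torsion C4-C1-C9-C5 comes to -176°. Does the axis itself stretch? In the first minimum C1-C9 is 1.48 Å, at the transition state 1.49 Å, in the second minimum 1.48 Å. Does the ring lean away at C9? The angle C1-C9-C5 is 121° in the first minimum, 123° at the saddle point and 121° in the second minimum. What meets what on the way through? On the edge where C4 faces C2, the closest contact at the transition state is O3···H2 at 2.14 Å. At the transition state, where N6 meets C5, N6···H7 is down to 2.54 Å. Does anything else go along for the ride? The group joined through O3-C4 turns as well.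

The potential imitates ωB97M-V/def2-TZVPD. What does the passage cost you? Energies are gas-phase electronic energy, counted from the first minimum. You pay a climb of 4.6 kcal/mol to the saddle point. The barrier comes from one initial conformer. You then meet a return barrier of 3.3 kcal/mol. And where do you end up? Counted from the start, the final form is 1.3 kcal/mol higher. Only this passage was computed, not the one that brings C4 past C5.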